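The forecaster thought of charge on seeing the structures. Here they are: `c1cccc(-c2cccc(N3CCC(CC3)[N:9]([C@H]3CCCOC3)CCC[CH2:5][Br:6])c2C#N)c1>>C1CCOC[C@H]1[N+:9]1(C2CCN(c3c(c(-c4ccccc4)ccc3)C#N)CC2)CCC[CH2:5]1.[Br-:6]`. As drawn, the step is a displacement of bromide by an amine of the same chain, which closes a ring. On the drawing, N9-C5 forms and C5-Br6 breaks. The reactant is neutral, and the product side is a cation with a bromide anion. The new ring in the product holds five atoms.

The forecaster reasoned that two neutral groups would become a separated cation and anion here. It reasoned that in the gas phase only their mutual attraction and the polarizability of the large molecule would stabilize the growing charges. The forecaster expected this to push the barrier up. Three things should ease the closure: a fairly basic nitrogen at N9, a primary carbon at C5 and a good leaving group in bromide. The forecaster thought the ring closure would cost little entropy because only a few chain rotations would be frozen. It judged that the free energy barrier would lie only slightly above the electronic one. Against this, the two ring substituents on N9 should press on the forming quaternary center. The short tether should also keep nitrogen, carbon and bromine from lying in a perfectly straight line. The forecaster thought the distant cyano-bearing biaryl would have only a small polarizing effect. The forecaster weighed these factors and settled on one figure for the barrier. The forecaster reasoned that the need to separate charge should stretch C5-Br6 well beyond its normal length. It expected N9-C5 to be fairly short at the saddle point, with the tether and the two ring substituents keeping it from being shorter.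

Now the numbers. The neural network potential OrbMol v2 supplied both energies and geometries. Gas-phase free energy (low modes treated after Grimme, 1 atm and 298 K) is meant, counted from the path's first minimum. For the step as a whole, the calculation yields a 4.8 kcal/mol reaction energy from one end of the path to the other, where the products stay together as an ion pair. The climb to the transition state is the number a chemist wants next, and here it is a barrier that comes to 26.0 kcal/mol. The blind forecast of 23.0 kcal/mol for the barrier lies 3.0 kcal/mol under the calculated value. The path began from one initial conformer.

Next come the two bonds. GFN2-xTB yielded the bond orders, of Wiberg's kind. The computed saddle point carries an N9-C5 bond order of 0.34 at the transition state and a C5-Br6 bond order of 0.54.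

Take the carbon-bromine bond in terms of length. The optimised reactant has C5-Br6 of length 1.95 Å at the path's reactant end. The saddle point shows C5-Br6 measuring 2.51 Å at the transition state. The guess of 2.50 Å for C5-Br6 is 0.01 Å shorter than the calculated value.

The ring bond is the other one to look at. The optimised product has N9-C5 at 1.53 Å at the path's product end. The saddle point has N9-C5 at 2.03 Å at the transition state. The guess of 2.08 Å for N9-C5 is 0.05 Å longer than the calculated value. The potential imitates ωB97M-V/def2-TZVPD. The uphill reaction energy belongs to the gas phase. A polar solvent stabilises the ammonium and bromide ions, and there such a ring closure runs downhill.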